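`FC(F)(F)O[C@@H:5]1[CH:4]=[CH:1][CH2:9]1>>FC(F)(F)O/[CH:5]=[CH:4]/[CH:1]=[CH2:9]`

`c1ccc(C[C@H:5]2[CH:4]=[CH:1][CH2:9]2)cc1>>c1ccc(C/[CH:5]=[CH:4]/[CH:1]=[CH2:9])cc1`

As drawn, from left to right, either reaction is an electrocyclic ring opening of a cyclobutene.

The single change between the two structures is the group on C5. In the trifluoromethoxy member that group is a trifluoromethyl unit joined to C5 through an oxygen atom; in the benzyl member it is a methylene carbon bearing a phenyl ring. The rest of each molecule is the same four-membered carbon ring, with C5, C4, C1 and C9 bonded in that sequence and closed by the bond between C9 and C5. C4 and C1 are the two alkene carbons of the ring. C9 is an unsubstituted methylene carbon bonded to C1 and C5. C5 carries one hydrogen beside the varied group and is a stereocentre. In both reactions C5-C9 breaks, and no new bond forms between atoms that were apart. In the same step C5-C4 rises to a double bond, C1-C9 rises to a double bond, and C4-C1 drops to a single bond. The varied group sits directly on a reacting atom: C5 loses its bond to C9. Each product is an open-chain conjugated diene running C5, C4, C1, C9, with a terminal methylene at C9, the varied group at the C5 end, and the C5-C4 double bond drawn trans.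

The level and the medium stay the same throughout: B3LYP-D3(BJ)/def2-SVP, in the gas phase; a barrier means, for both members, the height above the reactant at its lowest located minimum; both kinds of energy rest on the geometries computed at B3LYP-D3(BJ)/def2-SVP, and the harmonic frequencies are computed there too; at 1.0 kcal/mol or less a gap counts as too close to call; 298.15 K and 1 atm, ideal gas, are the conditions of the free energies.

In electronic energy the calculation gives 28.7 kcal/mol for the trifluoromethoxy member and 33.4 kcal/mol for the benzyl member, a gap of 4.7 kcal/mol with the trifluoromethoxy member as the lower.

In free energy, the trifluoromethoxy member has a barrier of 27.3 kcal/mol and the benzyl member one of 31.1 kcal/mol; the trifluoromethoxy member's is the lower by 3.8 kcal/mol.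

The trifluoromethoxy member's barrier moves by -1.4 kcal/mol from electronic energy to free energy, the benzyl member's by -2.3 kcal/mol; the benzyl member's barrier less the trifluoromethoxy member's makes a gap of +4.7 kcal/mol before the change and of +3.8 kcal/mol after, a move of 0.9 kcal/mol.

Over 177 counted pairs, made of 120 reactions of this class, the same change of the kind of energy moves a barrier by 1.7 kcal/mol in the median and a pair's gap by 0.4 kcal/mol, sizes without sign; eight of ten gaps move by 0.7 kcal/mol or less; where the gap is called in electronic energy, in 110 pairs, the order holds in free energy in 100, turns in none and is too close to call in 10; this pair is one of those counted.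

For a further pair of this class, the estimate of the gap in free energy is the gap in electronic energy, to within 0.7 kcal/mol in eight cases of ten; the barriers themselves move at least twice as far: 1.7 kcal/mol in the median against 0.4 kcal/mol; these numbers are on the change of the kind of energy alone, not on how true the harmonic treatment is.

Here the gap moves by 0.9 kcal/mol, which is beyond the allowance of 0.7 kcal/mol; the pair's order holds: the trifluoromethoxy member has the lower barrier in electronic energy and in free energy.

How often such an estimate holds was counted on some computed cases of the class; for further cases it may hold less often.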